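`C[Se@:7](=[O:6])[C:4](C)(C)[CH2:3]Cc1ccco1`

The selenium atom Se7 carries a methyl group and the oxygen O6, and its third neighbour is C4. That carbon bears two methyl groups, so it has no hydrogen of its own. Next to it stands C3, a methylene carbon whose other substituent is a furylmethyl group. The furan ring carries none of the reacting atoms. The step as drawn is `C[Se@:7](=[O:6])[C:4](C)(C)[CH2:3]Cc1ccco1>>C[Se:7][OH:6].C[C:4](C)=[CH:3]Cc1ccco1`. The step drawn here, read from left to right, is a selenoxide syn elimination. Read across the arrow, H3 moves from C3 to O6: H3-O6 forms, while H3-C3 and C4-Se7 break. C3-C4 rises to a double bond in the alkene, O6-Se7 drops to a single bond, and selenium leaves with its methyl group and a hydroxy group made from O6 and the former H3.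

The forecaster reasoned that a weak C4-Se7 bond should help the barrier. It reasoned that leaving the quaternary carbon C4 should help as well. For the overall energy, the forecaster reasoned that the new double bond and O6-H3 should roughly balance the loss of C4-Se7 and H3-C3. It argued that a weak O6-H3 bond in the product should limit the gain. It concluded that the trisubstituted alkene should tip the balance, and that the reaction should be exothermic.

How high is the saddle point? What follows is electronic energy at ωB97M-V/def2-TZVP on geometries from B3LYP-D3(BJ)/def2-SVP in the gas phase, with each barrier counted from the reactant at its lowest located minimum, wherever nothing else is named. The starting figure is a barrier of 25.4 kcal/mol above the reactant at its lowest located minimum, in electronic energy at ωB97M-V/def2-TZVP//B3LYP-D3(BJ)/def2-SVP in the gas phase. The blind forecast of 21.0 kcal/mol for the barrier in electronic energy above the reactant at its lowest located minimum at ωB97M-V/def2-TZVP//B3LYP-D3(BJ)/def2-SVP in the gas phase turned out 4.4 kcal/mol too low. Zero-point energy comes in next, with a barrier of 21.7 kcal/mol above the reactant at its lowest located minimum, in electronic energy with zero-point energy at ωB97M-V/def2-TZVP//B3LYP-D3(BJ)/def2-SVP in the gas phase. The enthalpy of activation is the difference in enthalpy between the saddle point and the reactant: electronic energy plus zero-point and thermal contributions and the pressure-volume term. For this step the calculation has a barrier of 21.8 kcal/mol above the reactant at its lowest located minimum, in enthalpy at ωB97M-V/def2-TZVP//B3LYP-D3(BJ)/def2-SVP in the gas phase. Free energy comes next with a barrier of 20.6 kcal/mol above the reactant at its lowest located minimum, in free energy (harmonic, 1 atm) at ωB97M-V/def2-TZVP//B3LYP-D3(BJ)/def2-SVP in the gas phase. The molar standard state gives a barrier of 20.6 kcal/mol above the reactant at its lowest located minimum, in free energy (harmonic, 1 M) at ωB97M-V/def2-TZVP//B3LYP-D3(BJ)/def2-SVP in the gas phase. The treatment of low modes brings a barrier of 21.1 kcal/mol above the reactant at its lowest located minimum, in free energy (low modes after Grimme, 1 atm) at ωB97M-V/def2-TZVP//B3LYP-D3(BJ)/def2-SVP in the gas phase. On the molar standard state, that treatment has a barrier of 21.1 kcal/mol above the reactant at its lowest located minimum, in free energy (low modes after Grimme, 1 M) at ωB97M-V/def2-TZVP//B3LYP-D3(BJ)/def2-SVP in the gas phase. At B3LYP-D3(BJ)/def2-SVP in the gas phase, free energy (low modes after Grimme, 1 M) in place of electronic energy lowers the barrier, counted from the reactant at its lowest located minimum, by 4.3 kcal/mol.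

Every barrier so far starts from the reactant at its lowest located minimum. A second zero lies at the path's own reactant end, with a barrier of 22.2 kcal/mol above the minimum at the reactant end of the path, in electronic energy at ωB97M-V/def2-TZVP//B3LYP-D3(BJ)/def2-SVP in the gas phase.

The path closes with a -9.9 kcal/mol reaction energy between the minima at the two ends of the path, in electronic energy at B3LYP-D3(BJ)/def2-SVP in the gas phase. The same path has a -8.0 kcal/mol reaction energy between the minima at the two ends of the path, in electronic energy at ωB97M-V/def2-TZVP//B3LYP-D3(BJ)/def2-SVP in the gas phase. Full separation brings a 1.9 kcal/mol reaction energy between the separate, relaxed molecules of the two sides, in electronic energy at ωB97M-V/def2-TZVP//B3LYP-D3(BJ)/def2-SVP in the gas phase. The blind forecast of -8.0 kcal/mol for the reaction energy in electronic energy between the separate, relaxed molecules of the two sides at ωB97M-V/def2-TZVP//B3LYP-D3(BJ)/def2-SVP in the gas phase turned out 9.9 kcal/mol too low.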